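We begin at the reactant end of the path, with two separate molecules on the board and every bond as drawn on the left of the arrow. The reaction as drawn is `CC(C)/[CH:8]=[S+:6]/[O-:7].O=[N+]([O-])c1cccc([C:9]#[CH:4])c1>>CC(C)[C@@H:8]1[S:6][O:7][CH:4]=[C:9]1c1cccc([N+](=O)[O-])c1`. As drawn, from left to right, this step is a 1,3-dipolar cycloaddition of a sulfine (a thiocarbonyl oxide) to an alkyne.

Let us read the left side atom by atom. In the sulfine, C8 carries a hydrogen and the isopropyl group and is double-bonded to S6, and S6 in turn is joined to O7; the formal charges are plus on S6 and minus on O7. In the alkyne, C9 carries the nitrophenyl ring, C4 carries a hydrogen, and the two are joined by a triple bond.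

Now the right side. C8 is joined to C9 and O7 is joined to C4, and these are the two bonds that form. C8-S6 drops to a single bond. C9-C4 is triple on the left and double on the right. S6 is joined to O7 on both sides of the arrow. The product holds a five-membered ring of one sulfur, one oxygen and three carbons, and the formal charges are gone.

That leaves us with open questions about the path itself, and we fix our terms for them here. For the numbers ahead, unless something else is named, an energy here is an electronic energy at B3LYP-D3(BJ)/def2-SVP in the gas phase, and a barrier is counted from the complex of the two partners. Likewise, by bond order is meant the Wiberg bond order in the IAO basis.

What are the distances and bond orders of C8-C9 and O7-C4 along the way? In the calculation, at 26% of the stretch of the path in which the bonds change the electronic energy at B3LYP-D3(BJ)/def2-SVP in the gas phase is 15.5 kcal/mol above the complex of the two partners, with C8-C9 at 2.51 Å (bond order 0.16), O7-C4 at 2.07 Å (0.26).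

Where does the transition state lie? The transition state comes at 36% of the stretch of the path in which the bonds change. Judged by how far the bond changes have come, the transition state is early. The path runs in one stage.

How high is that saddle point? The calculation gives a barrier in electronic energy above the complex of the two partners at B3LYP-D3(BJ)/def2-SVP in the gas phase that comes to 17.0 kcal/mol. Beside it stands a barrier in electronic energy above the complex of the two partners at ωB97M-V/def2-TZVP//B3LYP-D3(BJ)/def2-SVP in the gas phase that comes to 25.9 kcal/mol.

And where do C8-C9 and O7-C4 stand on the far side of the saddle point? Next on the computed path, at 74% of the stretch of the path in which the bonds change the electronic energy at B3LYP-D3(BJ)/def2-SVP in the gas phase is 15.0 kcal/mol below the complex of the two partners, with C8-C9 at 1.97 Å (bond order 0.76), O7-C4 at 1.44 Å (0.99). The point at 74% of that stretch is not the path's end: its energy stands 44.1 kcal/mol above the minimum at the product end of the path. For the whole step we have a reaction energy in electronic energy between the minima at the two ends of the path at B3LYP-D3(BJ)/def2-SVP in the gas phase that comes to -59.1 kcal/mol. A basis as small as def2-SVP describes oxidised sulfur poorly. This step's reaction energy is better taken from ωB97M-V/def2-TZVP, which on the same geometries gives -48.0 kcal/mol.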